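Let me run this one by hand. I begin with what the forecaster could see, and what not. It had the two drawn structures, the list of bonds that change, the method and the medium. It had no number from the calculation.

The reactant is `C[C:2](N[C:1](=O)[O:9]N)=[CH2:7]`. A nitrogen links the carbonyl carbon C1 to the inner alkene carbon C2. C1 also carries O9, and O9 carries an amino group. C7 is the methylene end of the double bond. The product is `C[C:2]1([CH2:7][O:9]N)N[C:1]1=O`. I read the changes off the drawings. C1-C2 forms. C7-O9 forms. C1-O9 breaks. C2-C7 drops to a single bond. The aminooxy group moves from C1 to C7, and C1 closes a ring onto C2. The reacting atoms C1, C2, C7 and O9 form a ring of four atoms at the transition state.

Now the forecast. The forecaster pictured a shift of the oxygen across a short frame, and it reasoned that overlap between the leaving oxygen and the receiving alkene carbon would be poor. It expected such a shift to be costly. The forecaster argued that ring closure would bring no reward until the geometry is tight. It reasoned that the stabilisation of the carbamate group would be given up at the transition state, and that the alkene pi bond would be spent as well. The forecaster thought the amino group on O9 would weaken the bond to C1. It thought the bridging nitrogen would keep C1 and C2 close. The forecaster concluded that the step should be feasible but costly. It assumed that the product would lie above the reactant, so it expected the transition state on the product side. The two new bonds should then be substantially formed there, and it guessed alike lengths for them.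

Now the calculation, one item at a time. I start with the geometry at the saddle point. The new carbon-carbon bond comes out as C1-C2 at 1.65 Å at the transition state. On that distance, the forecast of 2.05 Å for C1-C2 is 0.40 Å longer than the calculated value. Next the oxygen and its new carbon. The optimised structure has C7-O9 at 1.90 Å. The forecast of 1.95 Å for C7-O9 is 0.05 Å longer than the calculated value and counts as a hit. The bond being given up stands as C1-O9 at 1.67 Å, against C1-O9 at 1.36 Å at the reactant end of the path.

How far has each bond come? I need a convention here: charges are IAO charges and bond orders are Wiberg bond orders in the IAO basis, at B3LYP-D3(BJ)/def2-SVP. Then I go bond by bond. C1-C2 stands at 62% of its change in bond order at the transition state. C7-O9 stands at 44% of its change in bond order. C1-O9 stands at 45% of its change in bond order. The average is my next question: the three forming and breaking bonds have made 51% of their change in bond order on average. Where the saddle point lies on the path: the blind forecast that the transition state would be late does not hold: the saddle point is central.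

I check the mode. The saddle point has a single imaginary frequency of 674i cm-1, and the path runs in one stage.

The energy remains. The convention for it: barriers are counted from the minimum at the reactant end of the path; unless something else is named they are given in electronic energy, in the gas phase, at ωB97M-V/def2-TZVP//B3LYP-D3(BJ)/def2-SVP. The climb from the reactant is a barrier in electronic energy above the minimum at the reactant end of the path at ωB97M-V/def2-TZVP//B3LYP-D3(BJ)/def2-SVP in the gas phase that comes to 90.9 kcal/mol. As for the height, the blind forecast of 52.0 kcal/mol for the barrier in electronic energy above the minimum at the reactant end of the path at ωB97M-V/def2-TZVP//B3LYP-D3(BJ)/def2-SVP in the gas phase lies 38.9 kcal/mol under the calculated value.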